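`COC(=O)[C:3]1=[C:8]([Si](C)(C)C)[CH2:7][C:1](=[O:5])[CH2:2]1`

Let us start with the ring as drawn. It has five atoms. The ester group stands on C3 and the trimethylsilyl group stands on C8, and these two carbons share the ring double bond. C2 is a methylene carbon joined to C3, and C7 is a methylene carbon joined to C8. Both methylene carbons are bonded to C1, the carbonyl carbon, which carries O5. So the carbonyl sits at the far side of the ring from the substituted double bond, with one methylene on each hand.

Here is the step as we write it on the board: `COC(=O)[C:3]1=[C:8]([Si](C)(C)C)[CH2:7][C:1](=[O:5])[CH2:2]1>>COC(=O)[C:3]([C:8]([Si](C)(C)C)=[CH2:7])=[CH2:2].[C-:1]#[O+:5]`.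

As drawn, from left to right, this step is a cheletropic loss of carbon monoxide from a cyclic ketone to a diene.

Let us read the bonds off both sides. C7-C1 and C2-C1 break, so two bonds are lost at the carbonyl carbon, and C1 leaves with O5 as carbon monoxide. C7-C8 and C3-C2 rise to double bonds, C1-O5 rises to a triple bond, and C8-C3 drops to a single bond. On the right, then, C3 carries the ester group and the methylene end C2, while C8 carries the trimethylsilyl group and the methylene end C7.

The saddle point and the minima on both sides were optimised at B3LYP-D3(BJ)/def2-SVP, and every other level is a single point on those geometries. How high is this saddle point at each level? What does each level give for the reaction energy? And how far does each number lie from the one at the geometry's own level?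

The level is B3LYP-D3(BJ)/def2-SVP in the gas phase and the energies are given in electronic energy, unless something else is named; a barrier is counted from the reactant at its lowest located minimum.

For the barrier itself, with the saddle point and the minima on both sides kept as optimised at B3LYP-D3(BJ)/def2-SVP, the barrier in electronic energy above the reactant at its lowest located minimum in the gas phase comes to 54.4 kcal/mol at B3LYP-D3(BJ)/def2-SVP, 53.5 kcal/mol at M06-2X/def2-TZVP, 61.6 kcal/mol at PBE0-D3(BJ)/def2-SVP, 59.9 kcal/mol at ωB97X-D/6-311+G(d,p) and 59.6 kcal/mol at ωB97X-D/def2-TZVP.

Now the reaction energies, with the ring on one side and the diene and carbon monoxide on the other. We begin the column with a reaction energy in electronic energy between the separate, relaxed molecules of the two sides at B3LYP-D3(BJ)/def2-SVP in the gas phase that comes to 35.0 kcal/mol. Beneath it we write a reaction energy in electronic energy between the separate, relaxed molecules of the two sides at M06-2X/def2-TZVP//B3LYP-D3(BJ)/def2-SVP in the gas phase that comes to 27.4 kcal/mol. The next line carries a reaction energy in electronic energy between the separate, relaxed molecules of the two sides at PBE0-D3(BJ)/def2-SVP//B3LYP-D3(BJ)/def2-SVP in the gas phase that comes to 45.4 kcal/mol. Then comes a reaction energy in electronic energy between the separate, relaxed molecules of the two sides at ωB97X-D/6-311+G(d,p)//B3LYP-D3(BJ)/def2-SVP in the gas phase that comes to 33.5 kcal/mol. The column closes with a reaction energy in electronic energy between the separate, relaxed molecules of the two sides at ωB97X-D/def2-TZVP//B3LYP-D3(BJ)/def2-SVP in the gas phase that comes to 32.5 kcal/mol.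

Now we return to the barrier and take the shifts, line by line, in the same order as before. Going from B3LYP-D3(BJ)/def2-SVP to M06-2X/def2-TZVP//B3LYP-D3(BJ)/def2-SVP, in electronic energy in the gas phase, moves the barrier, counted from the reactant at its lowest located minimum, by 0.9 kcal/mol, which counts as about the same. On the next line, going from B3LYP-D3(BJ)/def2-SVP to PBE0-D3(BJ)/def2-SVP//B3LYP-D3(BJ)/def2-SVP, in electronic energy in the gas phase, raises the barrier, counted from the reactant at its lowest located minimum, by 7.2 kcal/mol. Below that, going from B3LYP-D3(BJ)/def2-SVP to ωB97X-D/6-311+G(d,p)//B3LYP-D3(BJ)/def2-SVP, in electronic energy in the gas phase, raises the barrier, counted from the reactant at its lowest located minimum, by 5.5 kcal/mol. And on the bottom line of the board, going from B3LYP-D3(BJ)/def2-SVP to ωB97X-D/def2-TZVP//B3LYP-D3(BJ)/def2-SVP, in electronic energy in the gas phase, raises the barrier, counted from the reactant at its lowest located minimum, by 5.1 kcal/mol.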